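How high is the barrier of the step `c12nc([c:3](nc2cc(OC)cc1)[Cl:5])S(=O)(=O)C.C[NH:8]C>>n1c([c:3](nc2c1ccc(c2)OC)[NH+:8](C)C)S(=O)(C)=O.[Cl-:5]`, and how long are C3-N8 and C3-Cl5 at its transition state?

The forecaster could see the structures and the bonds that change, and it could see no number of the calculation. As drawn, the step is an attack by a neutral amine at a chlorine-bearing heteroaryl carbon. In the substrate C3 bears Cl5, with a ring nitrogen on one side and the carbon that carries the methylsulfonyl group on the other. In the dimethylamine N8 bears one hydrogen and two methyl groups. C3-N8 forms and C3-Cl5 breaks. In the product N8 bears a positive formal charge, and Cl5 leaves as chloride.

The forecaster reasoned that C3 should be strongly activated. It argued that the ring nitrogens could take up negative charge and that the methylsulfonyl group should withdraw strongly. The difficulty was expected in the gas phase. The forecaster reasoned that attack by an uncharged amine should separate charge with nothing there to stabilise either side. It thought that an addition intermediate would be shallow or might be absent. The forecaster pictured one transition state with the nitrogen largely bonded and the carbon-chlorine bond clearly stretched. The forecaster judged that strong activation and poor charge stabilisation should pull the barrier in opposite directions. It expected C3-N8 to be somewhat longer than a finished bond. It expected C3-Cl5 to be clearly stretched from its normal length because chloride loss should accompany bond formation in the absence of a stable intermediate.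

The source of energies and coordinates is a neural network potential named OrbMol v2. The scale is gas-phase free energy (298 K, 1 atm, low modes treated after Grimme), from the partners' complex. For this step the computation gives a barrier that comes to 15.3 kcal/mol. The blind forecast of 24.0 kcal/mol for the barrier proved 8.7 kcal/mol too high. The step as drawn also has a reaction energy of -6.6 kcal/mol between the two end minima, where the products remain together as an ion pair. The barrier counts from a single conformer and arrangement of the partners, and a lower one may exist.

GFN2-xTB supplied both the charges and the Wiberg bond orders. The two changing bonds carry a bond order of 0.47 for C3-N8 in the transition state and a bond order of 0.85 for C3-Cl5.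

Now the lengths. The finished bond to N8 shows C3-N8 at 1.47 Å at the path's end. Its computed counterpart is a C3-N8 distance of 1.85 Å at the transition state. The guess of 1.70 Å for C3-N8 lay 0.15 Å too short. The bond to chlorine shows C3-Cl5 at 1.73 Å at the start of the path, and the calculation pairs it with C3-Cl5 measuring 1.84 Å in the transition structure. The guess of 2.15 Å for C3-Cl5 was 0.31 Å too long. The potential approximates ωB97M-V/def2-TZVPD. To match DFT on steps of this kind, the energy of the saddle point was lowered by three tenths of a kcal/mol.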